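Two bonds have to be made in `N#CC[N:6]=[N+:9]=[N-:4].C[C:5](C1CCCC1)=[CH2:2]>>C[C@:5]1(C2CCCC2)[N:6](CC#N)[N:9]=[N:4][CH2:2]1`: N6-C5 and N4-C2. And what has to give way? C5-C2 drops to a single bond, and N6-N9 drops to a single bond. As drawn, from left to right, this step is a 1,3-dipolar cycloaddition of an azide to an alkene.

Look at the atoms you are joining. N6 is the azide nitrogen that carries the chain with the cyano group, and N4 is the terminal nitrogen at the other end of the azide. On the alkene, C5 carries the methyl group and the cyclopentyl ring, while C2 is a bare methylene end. Which atom goes to which? N6 ends up on C5 and N4 on C2, and the product `C[C@@:5]1(C2CCCC2)[CH2:2][N:4]=[N:9][N:6]1CC#N` holds a ring of five atoms: C5, N6, N9, N4 and C2.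

At the saddle point the reacting atoms form a ring of five atoms. The saddle point and the minima on both sides were optimised at B3LYP-D3(BJ)/def2-SVP, in the gas phase. Every other level you meet today is a single point on those structures. Two questions are open for you now. How high is the barrier, and how far does that number differ from one level to another?

What follows is electronic energy at B3LYP-D3(BJ)/def2-SVP in the gas phase, with each barrier counted from the separated molecules, wherever nothing else is named. How high, then? The calculation gives a barrier that comes to 10.1 kcal/mol above the separated molecules, in electronic energy at B3LYP-D3(BJ)/def2-SVP in the gas phase. And the step from end to end? Here you have a reaction energy that comes to -32.2 kcal/mol between the separate, relaxed molecules of the two sides, in electronic energy at B3LYP-D3(BJ)/def2-SVP in the gas phase.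

Now take the level that differs from the geometry's own in its basis set alone. Its answer for the saddle point is a barrier that comes to 14.7 kcal/mol above the separated molecules, in electronic energy at B3LYP-D3(BJ)/def2-TZVP//B3LYP-D3(BJ)/def2-SVP in the gas phase. From B3LYP-D3(BJ)/def2-SVP to B3LYP-D3(BJ)/def2-TZVP//B3LYP-D3(BJ)/def2-SVP the barrier, counted from the separated molecules, rises by 4.6 kcal/mol; both barriers are in electronic energy in the gas phase. The step from end to end comes with a reaction energy that comes to -24.2 kcal/mol between the separate, relaxed molecules of the two sides, in electronic energy at B3LYP-D3(BJ)/def2-TZVP//B3LYP-D3(BJ)/def2-SVP in the gas phase.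

Next on your list is B3LYP/6-31G(d). What does it make of the same structures? You read a barrier that comes to 18.2 kcal/mol above the separated molecules, in electronic energy at B3LYP/6-31G(d)//B3LYP-D3(BJ)/def2-SVP in the gas phase. From B3LYP-D3(BJ)/def2-SVP to B3LYP/6-31G(d)//B3LYP-D3(BJ)/def2-SVP the barrier, counted from the separated molecules, rises by 8.1 kcal/mol; both barriers are in electronic energy in the gas phase. For the two ends of the step you find a reaction energy that comes to -23.0 kcal/mol between the separate, relaxed molecules of the two sides, in electronic energy at B3LYP/6-31G(d)//B3LYP-D3(BJ)/def2-SVP in the gas phase.

That leaves M06-2X/6-311+G(d,p), which carries another functional and another basis set. What stands there for the saddle point? The calculation arrives at a barrier that comes to 16.4 kcal/mol above the separated molecules, in electronic energy at M06-2X/6-311+G(d,p)//B3LYP-D3(BJ)/def2-SVP in the gas phase. From B3LYP-D3(BJ)/def2-SVP to M06-2X/6-311+G(d,p)//B3LYP-D3(BJ)/def2-SVP the barrier, counted from the separated molecules, rises by 6.3 kcal/mol; both barriers are in electronic energy in the gas phase. And the two ends of the step? They are separated by a reaction energy that comes to -35.6 kcal/mol between the separate, relaxed molecules of the two sides, in electronic energy at M06-2X/6-311+G(d,p)//B3LYP-D3(BJ)/def2-SVP in the gas phase.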